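The question: for `C[N-:1][N+:7]#[C:2]C(F)(F)F.CCCC[C:3]#[CH:9]>>CCCC[c:3]1[c:2](C(F)(F)F)[n:7][n:1](C)[cH:9]1`, how high is the barrier, how long are the forming bonds at the transition state, and where along the path does that transition state stand?

On first sight of the structures the forecaster reasoned that the trifluoromethyl group on C2 would withdraw electron density and lower the empty orbital of its molecule. The step drawn here, read from left to right, is a 1,3-dipolar cycloaddition of a nitrile imine to an alkyne. Partner A is `C[N-:1][N+:7]#[C:2]C(F)(F)F`, which bears N1, C2 and N7, and partner B is `[CH:9]#[C:3]CCCC`, which bears C3 and C9. To the forecaster, partner A would be the electron-poor side and partner B the electron-rich one.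

The drawing fixes which atoms meet: C2-C3 forms and N1-C9 forms. In the product ring, N1 carries the methyl group, C2 the trifluoromethyl group, C3 the butyl chain and C9 the one ring hydrogen.

The forecaster reasoned that the electron density of partner B should be largest on the terminal C9, so that joining C2 to C9 would be the electronically preferred pairing. It judged the drawn pairing less favourable. The forecaster also expected this pairing to bring the butyl chain near the trifluoromethyl group. It concluded that both effects would push the barrier above the intrinsic value for this kind of addition. For the geometry, the forecaster reasoned that carbon-carbon bond formation should outrun carbon-nitrogen bond formation, so C2-C3 should be the shorter of the two forming bonds. The forecaster also reasoned that closing the ring should release a great deal of energy, so the transition state should come early, with both new bonds still long.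

The calculation locates a saddle point with a single imaginary frequency of 312i cm-1, and along the path the bonds change in one stage. In the optimised structure one finds C2-C3 measuring 2.34 Å at the transition state; the forecast of 2.25 Å for C2-C3 proved 0.09 Å too short, which counts as a hit. For the other forming bond, the saddle point has N1-C9 measuring 2.45 Å; the forecast of 2.45 Å for N1-C9 proved exactly right, which counts as a hit. For comparison, the path ends with C2-C3 measuring 1.42 Å at the product end of the path and N1-C9 measuring 1.37 Å.

How far have the bonds come at that point? Charges are IAO charges and bond orders are Wiberg bond orders in the IAO basis, at B3LYP-D3(BJ)/def2-SVP. The saddle point carries a C2-C3 bond order of 0.22 at the transition state and an N1-C9 bond order of 0.19. The bonds already present in the ring atoms stand at an N7-N1 bond order of 1.54, a C2-N7 bond order of 2.01 and a C3-C9 bond order of 2.64. C2-C3 has made 17% of its change in bond order, and N1-C9 has made 14% of its change in bond order. The two forming bonds have made 16% of their change in bond order on average. The blind forecast that the transition state would be early holds: this is an early transition state.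

What remains is the energy. For the energies, the setting, unless another is named: electronic energy with zero-point energy, PBE0-D3(BJ)/def2-TZVP//B3LYP-D3(BJ)/def2-SVP, the gas phase, with a barrier measured from the separated molecules. Deforming the two partners comes at a price: the electronic distortion energy of partner A at B3LYP-D3(BJ)/def2-SVP in the gas phase, 10.6 kcal/mol, is larger than that of partner B, 5.1 kcal/mol. Set against that price stands an electronic interaction energy of -11.6 kcal/mol between the two distorted partners at the transition state at B3LYP-D3(BJ)/def2-SVP in the gas phase. Over the whole step the calculation gives a reaction energy of -112.7 kcal/mol between the separate, relaxed molecules of the two sides, in electronic energy with zero-point energy at PBE0-D3(BJ)/def2-TZVP//B3LYP-D3(BJ)/def2-SVP in the gas phase. The barrier in electronic energy with zero-point energy above the separated molecules in the gas phase, always with the saddle point and the minima on both sides as optimised at B3LYP-D3(BJ)/def2-SVP, comes to 4.7 kcal/mol at B3LYP-D3(BJ)/def2-SVP, 4.7 kcal/mol at PBE0-D3(BJ)/def2-SVP, 9.5 kcal/mol at ωB97M-V/def2-TZVP, 9.2 kcal/mol at ωB97X-D/6-311+G(d,p) and 7.7 kcal/mol at PBE0-D3(BJ)/def2-TZVP. The blind forecast of 13.0 kcal/mol for the barrier in electronic energy with zero-point energy above the separated molecules at PBE0-D3(BJ)/def2-TZVP//B3LYP-D3(BJ)/def2-SVP in the gas phase proved 5.3 kcal/mol too high.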